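`CC[N+:5](=[CH2:3])[O-:2].FC(F)C[C:4]#[CH:6]>>CC[N:5]1[CH2:3][C:4](CC(F)F)=[CH:6][O:2]1`

`C1CC1[N+:5](=[CH2:3])[O-:2].FC(F)C[C:4]#[CH:6]>>FC(F)C[C:4]1=[CH:6][O:2][N:5](C2CC2)[CH2:3]1`

The two reactions drawn here belong to one class: read from left to right, each is a 1,3-dipolar cycloaddition of a nitrone to an alkyne.

Same in both the ethyl member and the cyclopropyl member: the alkyne and the nitrone core. The alkyne is terminal, with C4 and C6 joined by the triple bond; C6 carries a hydrogen, and C4 carries a methylene carbon that leads on to a difluoromethyl end. The nitrone core is C3, N5 and O2: C3 is a methylene end double-bonded to N5, N5 has the formal plus charge, and O2, singly bonded to N5, has the formal minus charge. Two bonds form, C3-C4 and O2-C6. Nothing is drawn as breaking outright: C3-N5 drops to a single bond and C4-C6 drops to a double bond. The one change is the group on N5: in the ethyl member an ethyl group, joined through its methylene carbon, and in the cyclopropyl member a cyclopropyl group, joined through a carbon of its three-membered ring. N5 takes on no new partner, while its neighbours C3 and O2 each do. Each product is an uncharged five-membered ring running N5, C3, C4, C6, O2 and back to N5, with the side chain on C4 and the varied group on N5.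

The zero of both barriers is the separated molecules; both kinds of energy are asked on one set of geometries, optimised at B3LYP-D3(BJ)/def2-SVP, with the harmonic frequencies from there; gaps of 1.0 kcal/mol or less are left uncalled; all barriers here come from one level, B3LYP-D3(BJ)/def2-SVP, in the gas phase; 298.15 K and 1 atm, ideal gas, are the conditions of the free energies; at the saddle point the two molecules move as one: of two molecules' translation and rotation only one molecule's is left, and the free energy counts that loss where the electronic energy does not.

The ethyl member comes to a barrier of 6.9 kcal/mol in electronic energy, the cyclopropyl member to one of 8.3 kcal/mol: the two lie 1.4 kcal/mol apart, and the ethyl member has the lower barrier.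

In free energy one finds a barrier of 20.9 kcal/mol for the ethyl member and of 22.1 kcal/mol for the cyclopropyl member: the two lie 1.2 kcal/mol apart, and the ethyl member has the lower barrier.

The barriers move by +14.0 kcal/mol for the ethyl member and by +13.8 kcal/mol for the cyclopropyl member between electronic energy and free energy; taken as the cyclopropyl member's barrier less the ethyl member's, the gap is +1.4 kcal/mol in electronic energy and +1.2 kcal/mol in free energy, a move of 0.2 kcal/mol.

Taking the counted pairs of the class together, 264 pairs of 272 reactions, 13.4 kcal/mol is the median size of a barrier's move and 0.5 kcal/mol that of a gap's; eight of ten gaps move by 0.9 kcal/mol or less; 181 of the pairs have a gap that is called in electronic energy: in free energy the order is kept in 162 of these, turned round in none and too close to call in 19; this pair is among those counted.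

Should a further pair of this class come up, take the gap in electronic energy as the estimate of the gap in free energy, usually to within 0.9 kcal/mol; against a gap's 0.5 kcal/mol, a barrier's own median move is 13.4 kcal/mol: twice as much or more; how true the harmonic treatment is lies outside these numbers.

This pair's gap moves by 0.2 kcal/mol, within the 0.9 kcal/mol that eight of ten keep; and the order stands: the lower barrier is the ethyl member's in electronic energy and in free energy.

How often such an estimate holds was counted on some computed cases of the class; for further cases it may hold less often.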